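The step as drawn is `C[Si](C)(C)[C:7](/[CH:2]=[CH:1]/C)=[CH:5]/[CH3:3]>>C[Si](C)(C)/[C:7](=[CH:2]/[CH2:1]C)[CH:5]=[CH2:3]`. The trimethylsilyl group stands on C7, which is bonded to both C2 and C5. Neither carbon that exchanges the hydrogen bears this group. C1, the carbon that receives H3, carries a methyl group and one hydrogen of its own, and C3, the carbon that gives up H3, is itself a methyl group on C5. C2 and C5 each carry one hydrogen.

The step drawn here, read from left to right, is a [1,5]-sigmatropic hydrogen shift. H3 passes from one end of the five-carbon chain C3, C5, C7, C2, C1 to the other: the H3-C1 bond forms and the H3-C3 bond breaks. C3-C5 rises to a double bond and C7-C2 rises to a double bond, while C5-C7 drops to a single bond and C2-C1 drops to a single bond. In the product, C7 holds the trimethylsilyl group and a vinyl group made of C5 and C3, and C2 holds an ethyl group built on C1.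

The saddle point and the minima on both sides were optimised at B3LYP-D3(BJ)/def2-SVP; B3LYP/def2-SVP and B3LYP/6-31G(d) enter as single points on those geometries. How high does this saddle point lie above the reactant, and how far does that number differ from level to level? What does the dispersion term do to it, and what becomes of it at the remaining level?

Here the level is B3LYP-D3(BJ)/def2-SVP in the gas phase, energies are told in electronic energy and a barrier is measured from the reactant at its lowest located minimum, save where something else is named. Starting from the geometry's own level, at B3LYP-D3(BJ)/def2-SVP, in electronic energy, the D3(BJ) dispersion term moves the barrier, counted from the reactant at its lowest located minimum, by 0.6 kcal/mol: the two values count as about the same. For the remaining level, in electronic energy in the gas phase, the change from B3LYP-D3(BJ)/def2-SVP to B3LYP/6-31G(d)//B3LYP-D3(BJ)/def2-SVP raises the barrier, counted from the reactant at its lowest located minimum, by 2.4 kcal/mol.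

With these shifts stated, the barriers themselves can be set down in the same order of levels. The calculation arrives at a 35.5 kcal/mol barrier at B3LYP-D3(BJ)/def2-SVP in the gas phase, in electronic energy, above the reactant at its lowest located minimum. Next comes a 36.1 kcal/mol barrier at B3LYP/def2-SVP//B3LYP-D3(BJ)/def2-SVP in the gas phase, in electronic energy, above the reactant at its lowest located minimum. The series closes with a 37.9 kcal/mol barrier at B3LYP/6-31G(d)//B3LYP-D3(BJ)/def2-SVP in the gas phase, in electronic energy, above the reactant at its lowest located minimum.

What remains open is the energy that separates the two ends of the step, `C/C=C/C(=C\C)[Si](C)(C)C` and `C=C/C(=C\CC)[Si](C)(C)C`. The optimised minima have a reaction energy of 3.5 kcal/mol at B3LYP-D3(BJ)/def2-SVP in the gas phase, in electronic energy, between the reactant and the product, each at its lowest located minimum. Next comes a reaction energy of 3.7 kcal/mol at B3LYP/def2-SVP//B3LYP-D3(BJ)/def2-SVP in the gas phase, in electronic energy, between the reactant and the product, each at its lowest located minimum. The series closes with a reaction energy of 3.9 kcal/mol at B3LYP/6-31G(d)//B3LYP-D3(BJ)/def2-SVP in the gas phase, in electronic energy, between the reactant and the product, each at its lowest located minimum.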